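What does it do to this ring closure if the trimethylsilyl group on the alkyne is exchanged for a 1,3-dioxolan-2-yl group?

Good question, and the drawings are the place to begin. The trimethylsilyl member runs as `O=[C:6]=[C:1](Cl)Cl.C[Si](C)(C)[C:9]#[CH:5]>>C[Si](C)(C)[C:9]1=[CH:5][C:6](=O)[C:1]1(Cl)Cl`, and the 1,3-dioxolan-2-yl member as `O=[C:6]=[C:1](Cl)Cl.C1COC([C:9]#[CH:5])O1>>O=[C:6]1[C:1](Cl)(Cl)[C:9](C2OCCO2)=[CH:5]1`. Look at the reacting atoms one by one. In `O=[C:6]=[C:1](Cl)Cl`, shared by both reactions, C1 carries the two chlorine atoms and C6 carries the oxygen. On the alkyne, C5 carries a hydrogen and C9 carries the group we are varying. The exchanged group sits directly on an atom that gains a bond, and the rest of the drawing stays the same. C1-C9 forms, C6-C5 forms, and the product holds a four-membered ring.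

That leaves three things open. How high is the barrier in each member? What happens at C9 and in the bond it is making? And where does each step end?

For the energies, the level is ωB97M-V/def2-TZVP//B3LYP-D3(BJ)/def2-SVP in the gas phase, the energies are given in electronic energy and a barrier is counted from the complex of the two partners, unless something else is named. Comparing the two reactions, from the trimethylsilyl member to the 1,3-dioxolan-2-yl member the barrier in electronic energy above the complex of the two partners at ωB97M-V/def2-TZVP//B3LYP-D3(BJ)/def2-SVP in the gas phase goes up by 1.8 kcal/mol, from 17.6 kcal/mol to 19.4 kcal/mol.

Before we open the transition states, a word on terms: by bond order is meant the Wiberg bond order in the IAO basis, by charge the IAO charge, at B3LYP-D3(BJ)/def2-SVP. The group stands on C9. The bond to look at now is C1-C9, with C6-C5 beside it. How long are they? Looking at the optimised structures, C6-C5 at the transition state of the trimethylsilyl member, 1.84 Å, is shorter than C1-C9, 2.79 Å. Then the same pair again: C1-C9 at the transition state of the 1,3-dioxolan-2-yl member, 2.81 Å, is longer than C6-C5, 1.82 Å.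

Which of the two new bonds has come further? At the transition state of the trimethylsilyl member, C6-C5 is further along than C1-C9, and C6-C5 is further along than C1-C9 at the transition state of the 1,3-dioxolan-2-yl member. How far along the path does each saddle point lie? The transition state is early in both members.

Now set the two members side by side at the reacting atoms. The two members are about the same in the C1-C9 distance, the C6-C5 distance, the charge on C1, the charge on C6 and the charge on C5, all at the transition state. The atom that carries the exchanged group remains, and there the two part: the charge on C9 at the transition state of the trimethylsilyl member, -0.18 e, is more negative than that at the transition state of the 1,3-dioxolan-2-yl member, 0.07 e.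

Where does each step end? The reaction energy in electronic energy between the minima at the two ends of the path at ωB97M-V/def2-TZVP//B3LYP-D3(BJ)/def2-SVP in the gas phase for the trimethylsilyl member, -44.9 kcal/mol, is higher than that for the 1,3-dioxolan-2-yl member, -53.2 kcal/mol.

One pair of barriers is left to set beside the first. One member has a barrier of 14.6 kcal/mol in electronic energy above the complex of the two partners at B3LYP-D3(BJ)/def2-SVP in the gas phase for the trimethylsilyl member. The other has a barrier of 16.0 kcal/mol in electronic energy above the complex of the two partners at B3LYP-D3(BJ)/def2-SVP in the gas phase for the 1,3-dioxolan-2-yl member.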